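`C/[C:2](=[CH:6]/[C:7](c1ccc(Cl)cc1)=[O:5])[O:8][SiH3:9]`

A methyl group and the oxygen O8 sit on C2 in the reaction `C/[C:2](=[CH:6]/[C:7](c1ccc(Cl)cc1)=[O:5])[O:8][SiH3:9]>>C[C:2](/[CH:6]=[C:7](/c1ccc(Cl)cc1)[O:5][SiH3:9])=[O:8]`, and a para-chlorophenyl group and the oxygen O5 sit on C7. The step drawn here, read from left to right, is a 1,5-shift of a silyl group between the two oxygens of a silyl enol ether of a 1,3-dicarbonyl compound. The reactant is a single neutral molecule in which no atom carries a formal charge. Its reacting heavy atoms form an open chain of five, O8, C2, C6, C7 and O5, with the silicon atom Si9 bonded to O8 at one end of that chain. Si9 bears three hydrogens, and these keep their bonds throughout. C2 is joined to C6 by a double bond, and C6, which bears one hydrogen, is joined to C7 by a single bond. C7 carries O5 as a ketone oxygen, doubly bonded and with nothing else attached. The double bond between C2 and C6 is drawn with O8 and C7 on the same side and the methyl group on the opposite side. The chlorine stands on the phenyl ring, para to the ring carbon bonded to C7, and no bond of that ring or of the methyl group changes. Six bonds of the chain and the silicon atom take part. O8-Si9 breaks and O5-Si9 forms, which hands Si9 from one oxygen to the other. O5-C7 drops to a single bond, and C7-C6 rises to a double bond. C6-C2 drops to a single bond, and C2-O8 rises to a double bond. New in the product are a methyl ketone at C2 and a double bond between C6 and C7, where C7 now bears the aryl group and the silylated oxygen O5, drawn on the same side as C2. Counted from the reactant at its lowest located minimum; in this class one molecule passes through the saddle point; all at B3LYP-D3(BJ)/def2-SVP, geometries and harmonic frequencies too, as an ideal gas at 298.15 K and 1 atm. The Gibbs free energy of activation is the electronic barrier plus the changes in zero-point energy and thermal enthalpy, plus the entropy term, which is minus the temperature times the change in entropy. A correction of +0.8 kcal/mol leads from 4.5 kcal/mol in electronic energy to 5.3 kcal/mol in free energy. One molecule keeps its translation and nearly all its rotation: the entropy term alone comes to +1.5 kcal/mol. In the 106 reactions counted for this class the median correction is +1.2 kcal/mol, four in five from +0.4 kcal/mol to +2.2 kcal/mol; here it lies inside that range. For a further reaction of the class: its electronic barrier plus 1.2 kcal/mol, margin 1.0 kcal/mol: enough in at least four of five counted reactions. Here: 5.7 kcal/mol by the sum, 5.3 kcal/mol by the calculation: 0.4 kcal/mol apart, inside the margin.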